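When someone quotes the barrier for this loss of sulfur dioxide, which number do they mean?

Begin with the bonds in `O=[S@@:9]1[CH2:3][C:4](C(F)F)=[CH:6][CH2:5][O:7]1>>O=[S:9]=[O:7].FC(F)[C:4](=[CH2:3])[CH:6]=[CH2:5]`: C3-S9 and C5-O7 break. As drawn, from left to right, this step is a retro-hetero-Diels-Alder loss of sulfur dioxide from a sultine to a diene. The ring of `O=[S@@:9]1[CH2:3][C:4](C(F)F)=[CH:6][CH2:5][O:7]1` has six members, S9, C3, C4, C6, C5 and O7, with the second oxygen on S9 and the difluoromethyl group on C4. In the same step, C3-C4 and C6-C5 rise to double bonds, O7-S9 rises to a double bond, and C4-C6 drops to a single bond. Between the two ends of the path stands a saddle point, where the reacting atoms form a ring of six atoms in an endo shape.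

That is one saddle point, yet its barrier can be quoted in several ways, each correct for what it states. So let us take the questions in turn. How high does the saddle point lie? From which starting point is the climb counted? What becomes of the number when the method changes on the same geometries? And what does a surrounding solvent do to it?

We need a convention for the energies: energies are given in electronic energy at ωB97M-V/def2-TZVP//B3LYP-D3(BJ)/def2-SVP in the gas phase, unless something else is named, and a barrier is counted from the reactant at its lowest located minimum. On that footing, the sultine faces a 26.2 kcal/mol barrier in electronic energy above the reactant at its lowest located minimum at ωB97M-V/def2-TZVP//B3LYP-D3(BJ)/def2-SVP in the gas phase.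

Now the starting point. A second one is the minimum at the reactant end of the path. From there, the calculation has a 25.6 kcal/mol barrier in electronic energy above the minimum at the reactant end of the path at ωB97M-V/def2-TZVP//B3LYP-D3(BJ)/def2-SVP in the gas phase.

Next, hold the geometries still and vary the method. The barrier in electronic energy above the reactant at its lowest located minimum in the gas phase, always with the saddle point and the minima on both sides as optimised at B3LYP-D3(BJ)/def2-SVP, comes to 21.4 kcal/mol at B3LYP-D3(BJ)/def2-SVP, 17.4 kcal/mol at B3LYP-D3(BJ)/def2-TZVP, 27.2 kcal/mol at ωB97X-D/6-311+G(d,p) and 26.2 kcal/mol at ωB97M-V/def2-TZVP. Take the level of the geometry itself as the reference for the shifts. In electronic energy in the gas phase, the change from B3LYP-D3(BJ)/def2-SVP to B3LYP-D3(BJ)/def2-TZVP//B3LYP-D3(BJ)/def2-SVP lowers the barrier, counted from the reactant at its lowest located minimum, by 4.0 kcal/mol. Beside that stands a second change of method: in electronic energy in the gas phase, the change from B3LYP-D3(BJ)/def2-SVP to ωB97X-D/6-311+G(d,p)//B3LYP-D3(BJ)/def2-SVP raises the barrier, counted from the reactant at its lowest located minimum, by 5.8 kcal/mol.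

Last comes the surrounding medium, with two continuum models for each of two solvents. Going from the gas phase to a conductor-like polarizable continuum model of acetonitrile at B3LYP-D3(BJ)/def2-SVP, in electronic energy, raises the barrier, counted from the reactant at its lowest located minimum, by 1.1 kcal/mol. With the second model of that solvent, going from the gas phase to the SMD (solvation model based on density) continuum model of acetonitrile at B3LYP-D3(BJ)/def2-SVP, in electronic energy, raises the barrier, counted from the reactant at its lowest located minimum, by 1.4 kcal/mol. Now the other solvent. Going from the gas phase to a conductor-like polarizable continuum model of toluene at B3LYP-D3(BJ)/def2-SVP, in electronic energy, moves the barrier, counted from the reactant at its lowest located minimum, by 0.6 kcal/mol, which counts as about the same. Its second model completes the set: going from the gas phase to the SMD (solvation model based on density) continuum model of toluene at B3LYP-D3(BJ)/def2-SVP, in electronic energy, moves the barrier, counted from the reactant at its lowest located minimum, by 0.9 kcal/mol, which counts as about the same.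

Where does the step lead? It ends at `O=S=O` and the diene `C=CC(=C)C(F)F`. The step shows a reaction energy in electronic energy between the minima at the two ends of the path at B3LYP-D3(BJ)/def2-SVP in the gas phase that comes to 10.1 kcal/mol. It also has a reaction energy in electronic energy between the minima at the two ends of the path at ωB97M-V/def2-TZVP//B3LYP-D3(BJ)/def2-SVP in the gas phase that comes to 7.7 kcal/mol.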